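Two new bonds have to be made in `CCC(=O)[C:4]#[N+:5][N-:2]C.N#CC[N:8]=[CH2:6]>>CCC(=O)[C:4]1=[N:5][N:2](C)[CH2:6][N:8]1CC#N`: C4-N8 and N2-C6. Nothing is drawn as breaking outright, but bonds already in place have to give way. C4-N5 goes from triple as drawn to double, and N8-C6 drops to a single bond. N5-N2 is drawn single on both sides. The step drawn here, read from left to right, is a 1,3-dipolar cycloaddition of a nitrile imine to an imine. Here partner A is `CCC(=O)[C:4]#[N+:5][N-:2]C`, which bears N2, C4 and N5, and partner B is `[CH2:6]=[N:8]CC#N`, which bears C6 and N8.

Now the groups at the reacting atoms. On partner A, C4 carries the carbonyl group with its ethyl chain, and N2 carries a methyl group. On partner B, N8 carries the cyanomethyl group, and C6 is a methylene end. The product is a five-membered ring.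

Three things matter to someone planning to make this ring. How close do the reacting ends get at the top of the path? How much of the new bonding is in place there? What does it cost to get there?

The optimised structure has 2.18 Å for C4-N8 and 2.34 Å for N2-C6 at the transition state. In the finished ring the calculation has C4-N8 measuring 1.43 Å at the product end of the path and N2-C6 measuring 1.46 Å. For the bonding, charges are IAO charges and bond orders are Wiberg bond orders in the IAO basis, at B3LYP-D3(BJ)/def2-SVP. The saddle point carries a C4-N8 bond order of 0.25 at the transition state and an N2-C6 bond order of 0.22. The two forming bonds have made 23% of their change in bond order on average, and the saddle point is early. The path runs in one stage, with a synchronicity of 0.94 at the transition state.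

What has become of the bonds that were there from the start? They stand at a C4-N5 bond order of 1.98 at the transition state, an N8-C6 bond order of 1.72 and an N5-N2 bond order of 1.51.

Which way does charge move between the partners? Partner A has given up 0.04 e of charge at the transition state, and partner B has taken up 0.04 e of charge at the transition state.

Next come the energies. Unless something else is named, an energy here is an electronic energy at ωB97M-V/def2-TZVP on geometries from B3LYP-D3(BJ)/def2-SVP in the gas phase and a barrier is counted from the complex of the two partners. What does it take to bend each partner into its saddle-point shape? The electronic distortion energy of partner A at B3LYP-D3(BJ)/def2-SVP in the gas phase, 13.0 kcal/mol, is larger than that of partner B, 3.8 kcal/mol. Against that cost stands an electronic interaction energy of -18.5 kcal/mol between the two distorted partners at the transition state at B3LYP-D3(BJ)/def2-SVP in the gas phase.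

How high is the climb? The calculation gives a 9.5 kcal/mol barrier above the complex of the two partners, in electronic energy at ωB97M-V/def2-TZVP//B3LYP-D3(BJ)/def2-SVP in the gas phase. And where does the step end? The ring closes with a -50.4 kcal/mol reaction energy between the minima at the two ends of the path, in electronic energy at ωB97M-V/def2-TZVP//B3LYP-D3(BJ)/def2-SVP in the gas phase.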